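`C[C@H:1](C1CCC1)[OH:8].C1CC1[CH:4]=[O:5]`

Take a look at the two molecules as they are drawn, and start with the carbon that bears the oxygen in each. In the alcohol, C1 carries a methyl group, a cyclobutyl ring, the hydrogen H1 and the oxygen O8, and O8 carries the hydrogen H8. In the aldehyde, C4 is joined to a cyclopropyl ring and carries a double bond to O5. You can see the whole step here: `C[C@H:1](C1CCC1)[OH:8].C1CC1[CH:4]=[O:5]>>C[C:1](C1CCC1)=[O:8].C1CC1[CH2:4][OH:5]`. As drawn, from left to right, this step is an uncatalysed transfer of two hydrogens from an alcohol to a carbonyl group.

What must change? Read it off the drawing. H1-C1 breaks and H1-C4 forms. O8-H8 breaks and H8-O5 forms. That makes two bonds that form and two that break. C1-O8 rises to a double bond and C4-O5 drops to a single bond, so you end with a ketone and a primary alcohol.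

What should you forecast from the structures alone? The forecaster reasoned that no metal and no acid stood by to activate either partner, and it expected a demanding barrier for two neutral molecules. The forecaster expected a modestly downhill change overall, so the transition state should sit near the middle of the path. The forecaster thought that proton motion between two oxygens would be easier than hydride motion between two carbons, and it expected O8-H8 to change before H8-O5. Both hydrogens should still pass over one barrier in one stage.

Now walk the path with the calculation, and take one convention along: unless the sentence names something else, read every energy as electronic energy at B3LYP-D3(BJ)/def2-SVP in the gas phase and every barrier as measured from the complex of the two partners. For the bonds, the bond orders are of Wiberg's kind, in the IAO basis.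

Where do H1 and H8 stand on the climb? The point at 25% of the stretch of the path in which the bonds change has an electronic energy at B3LYP-D3(BJ)/def2-SVP in the gas phase of 15.9 kcal/mol above the complex of the two partners, with 1.68 Å for H1-C4 (bond order 0.11), 1.55 Å for H8-O5 (0.14), 1.11 Å for H1-C1 (0.82), 0.98 Å for O8-H8 (0.73).

Where does the transition state lie? 54% of the stretch of the path in which the bonds change lies before the transition state. The blind forecast that the transition state would be central holds: judged by how far the bond changes have come at the transition state, 51% on average (under 40% early, over 60% late), the transition state is central; the per cent of the stretch says where it lies on the way, which is another measure.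

How high is the barrier? The calculation gives a barrier that comes to 34.4 kcal/mol above the complex of the two partners, in electronic energy at ωB97M-V/def2-TZVP//B3LYP-D3(BJ)/def2-SVP in the gas phase. The path itself carries a barrier that comes to 29.4 kcal/mol above the complex of the two partners, in electronic energy at B3LYP-D3(BJ)/def2-SVP in the gas phase. The blind forecast of 34.0 kcal/mol for the barrier in electronic energy above the complex of the two partners at B3LYP-D3(BJ)/def2-SVP in the gas phase was 4.6 kcal/mol too high.

Do the four bonds change together or one after the other? At the transition state, H1-C4, H8-O5, H1-C1 and O8-H8 are about equally far along. As to the sequence, the blind forecast that O8-H8 would change before H8-O5 along the path stays open: the calculation does not settle it.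

Now turn to H1-C1 and O8-H8: the point at 74% of the stretch of the path in which the bonds change has an electronic energy at B3LYP-D3(BJ)/def2-SVP in the gas phase of 18.9 kcal/mol above the complex of the two partners, with 1.12 Å for H1-C4 (bond order 0.81), 0.99 Å for H8-O5 (0.70), 1.65 Å for H1-C1 (0.13), 1.47 Å for O8-H8 (0.17). The path goes on beyond the point at 74% of that stretch: the energy there is still 20.4 kcal/mol above the minimum at the product end of the path. The whole step has a -1.5 kcal/mol reaction energy between the minima at the two ends of the path, in electronic energy at B3LYP-D3(BJ)/def2-SVP in the gas phase. The blind forecast that the path would run in one stage holds: the path runs in one stage.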